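`CS(=O)(=O)[C:1]([CH:5]=[CH2:9])=[CH2:2].CC(=O)OC[CH:4]=[O:7]`

Notes to self, one cycloaddition. C1 carries the methylsulfonyl group and has two neighbours in the chain: the methylene end C2 and C5, which leads on to the methylene end C9. On the other molecule, C4 is the aldehyde carbon, double-bonded to O7, and it bears the acetoxymethyl group. The step as drawn: `CS(=O)(=O)[C:1]([CH:5]=[CH2:9])=[CH2:2].CC(=O)OC[CH:4]=[O:7]>>CC(=O)OC[C@@H:4]1[CH2:2][C:1](S(C)(=O)=O)=[CH:5][CH2:9][O:7]1`. Reading the two sides, C2-C4 and C9-O7 are the new bonds, and the product ring has six atoms: O7, C4, C2, C1, C5 and C9. C1-C5 rises to a double bond. C2-C1, C5-C9 and C4-O7 each drop to a single bond. The step drawn here, read from left to right, is a hetero-Diels-Alder reaction of a diene with a heterodienophile. The saddle point studied here is the exo one.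

The forecaster reasoned that the sulfonyl group drained electron density from the diene. It thought the carbonyl partner electron-poor as well. The forecaster expected no strong donor-acceptor match in either demand picture. It judged a carbon-oxygen double bond to be a weaker two-atom component than a carbon-carbon one. The forecaster reasoned that these points would push the barrier up. For the overall energy, the step would trade two pi bonds for two new single bonds, one of them a strong carbon-oxygen bond. The forecaster expected the loss of the carbonyl pi bond to temper that gain.

Now the height. Unless something else is named, an energy here is an electronic energy at ωB97M-V/def2-TZVP on geometries from B3LYP-D3(BJ)/def2-SVP in the gas phase and a barrier is counted from the separated molecules. The calculation gives a 24.7 kcal/mol barrier at ωB97M-V/def2-TZVP//B3LYP-D3(BJ)/def2-SVP in the gas phase, in electronic energy, above the separated molecules. The blind forecast of 26.0 kcal/mol for the barrier in electronic energy above the separated molecules at ωB97M-V/def2-TZVP//B3LYP-D3(BJ)/def2-SVP in the gas phase proved 1.3 kcal/mol too high, which counts as a hit.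

Next, the kind of energy. Zero-point energy brings a 27.2 kcal/mol barrier at ωB97M-V/def2-TZVP//B3LYP-D3(BJ)/def2-SVP in the gas phase, in electronic energy with zero-point energy, above the separated molecules. The thermal step to enthalpy brings a 26.1 kcal/mol barrier at ωB97M-V/def2-TZVP//B3LYP-D3(BJ)/def2-SVP in the gas phase, in enthalpy, above the separated molecules. The free-energy stage opens with a 41.8 kcal/mol barrier at ωB97M-V/def2-TZVP//B3LYP-D3(BJ)/def2-SVP in the gas phase, in free energy (harmonic, 1 atm), above the separated molecules.

The treatment after Grimme gives each vibration an entropy between that of a harmonic oscillator and that of a free rotor, closer to the rotor the softer the vibration, while zero-point energy and enthalpy stay harmonic. That treatment yields a 42.2 kcal/mol barrier at ωB97M-V/def2-TZVP//B3LYP-D3(BJ)/def2-SVP in the gas phase, in free energy (low modes after Grimme, 1 atm), above the separated molecules. On the standard state, the pair to note is a 40.3 kcal/mol barrier at ωB97M-V/def2-TZVP//B3LYP-D3(BJ)/def2-SVP in the gas phase, in free energy (low modes after Grimme, 1 M), above the separated molecules and a 39.9 kcal/mol barrier at ωB97M-V/def2-TZVP//B3LYP-D3(BJ)/def2-SVP in the gas phase, in free energy (harmonic, 1 M), above the separated molecules.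

Then the zero of the count. The two partners also form a complex at the reactant end of the path. That minimum as the start gives a 30.7 kcal/mol barrier at ωB97M-V/def2-TZVP//B3LYP-D3(BJ)/def2-SVP in the gas phase, in electronic energy, above the complex of the two partners. From the same start, the low-mode treatment stands at a 34.0 kcal/mol barrier at ωB97M-V/def2-TZVP//B3LYP-D3(BJ)/def2-SVP in the gas phase, in free energy (low modes after Grimme, 1 M), above the complex of the two partners. Counted from the complex of the two partners the barrier in electronic energy at B3LYP-D3(BJ)/def2-SVP in the gas phase is 10.0 kcal/mol higher than counted from the separated molecules. The depth of the complex is no sharp number here: in a double-zeta basis close partners borrow each other's basis functions, and that lowers both the complex and the transition state by a few kcal/mol against the separated molecules.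

Last, where the step leads. The step has a reaction energy of -32.4 kcal/mol at ωB97M-V/def2-TZVP//B3LYP-D3(BJ)/def2-SVP in the gas phase, in electronic energy, between the separate, relaxed molecules of the two sides. The blind forecast of -21.0 kcal/mol for the reaction energy in electronic energy between the separate, relaxed molecules of the two sides at ωB97M-V/def2-TZVP//B3LYP-D3(BJ)/def2-SVP in the gas phase proved 11.4 kcal/mol too high. The path has a reaction energy of -26.2 kcal/mol at ωB97M-V/def2-TZVP//B3LYP-D3(BJ)/def2-SVP in the gas phase, in electronic energy, between the minima at the two ends of the path. The geometry method shows a reaction energy of -21.2 kcal/mol at B3LYP-D3(BJ)/def2-SVP in the gas phase, in electronic energy, between the minima at the two ends of the path.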